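How high is the barrier when the amide at the centre of this molecule turns about its central bond? The drawing shows where to look: `COc1cc[cH:2][c:5]([C:6](=[O:4])[NH:7][c:3]2ccc(NC(=O)c3cscn3)cc2)c1`. The moving part is C6-N7, the bond from the carbonyl carbon C6 to N7. C6 carries O4 and the ring atom C5 of a benzene ring with a methoxy group in the meta position. N7 carries H7 and the ring atom C3 of a second benzene ring, whose para position holds a further amide leading to a thiazole ring. The step is a rotation about the bond from carbon to nitrogen of an N-aryl amide. Before the turn C3 stands on the side of O4, and after the turn H7 does. The source of energies and structures is OrbMol v2, a neural network potential.

The forecaster, with the drawing alone, took the start for the global minimum, with the nitrogen's aryl ring on the oxygen side and the two aromatic rings far apart. It judged that the end, with H7 beside O4, pushed the aniline ring toward the methoxyphenyl ring, forcing both out of alignment with the amide into an edge-to-face arrangement, and it let dispersion between the rings repay only part of that cost, placing the end somewhat above the start. The barrier, in its reasoning, came from breaking the overlap between the nitrogen lone pair and the carbonyl. It judged that the aryl ring at C3 shared that lone pair, weakening the amide link in the start and supporting the turned form, while the ring at C5 competed for the carbonyl and gained once the nitrogen stopped donating. The para amido group on the aniline ring was counted a mild donor of little consequence. It therefore placed the barrier below that of a simple secondary amide, with a pyramidalised nitrogen at the saddle and the axis stretched almost to a single bond.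

The energies come first, and the geometry follows. Numbers mean gas-phase electronic energy, measured from the starting form. The turn passes over a saddle point 13.9 kcal/mol above the start, with 12.9 kcal/mol for the reverse step alongside it. The path started from one starting conformer. The guess for the barrier, 16.5 kcal/mol, came out 2.6 kcal/mol too high. The second minimum sits 1.0 kcal/mol above the first. On end minus start the forecaster named 3.0 kcal/mol, which is 2.0 kcal/mol too high. The potential aims to copy ωB97M-V/def2-TZVPD.

The geometry begins with the axis itself. C6-N7 is 1.37 Å before the turn, 1.45 Å at the transition state and 1.38 Å after the turn. The guess for the axis at the transition state, 1.44 Å, proved 0.01 Å too short. The nitrogen centre comes next. At the saddle point the angle sum at N7 comes to about 340°; it is 359° before the turn and 358° after the turn. C6-O4 is 1.22 Å before the turn, 1.20 Å at the transition state and 1.22 Å after the turn. Torsions then track the sweep of the groups on N7. The dihedral angle O4-C6-N7-H7 runs from about 170° before the turn to 69° in the transition state and to about 5° after the turn. At the saddle point the torsion O4-C6-N7-C3 comes to -59°; it is about 0° before the turn and about -160° after the turn. At the transition state both groups on N7 lean toward O4, one on each face of the carbonyl plane. Attention then passes to the rings. A turn about C5-C6 comes with the motion. The tilt about C5-C6, counted from flat, goes from about 35° before the turn to about 5° at the saddle point and to about 35° after the turn. A turn about N7-C3 comes with the motion. Just one of the two paths over the top was computed.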